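Let us start with what is on the board: `C1CC[C@@:5](C2CC2)([N+:4](=[O:8])[O-:7])[CH2:3]CC1>>[O:8]=[N:4][OH:7].C1CC[C:5](C2CC2)=[CH:3]CC1`. C5 is a carbon of a seven-membered ring, and it carries two groups: a nitro group, bonded through N4, and a cyclopropyl ring. Next to C5 in the ring stands C3, a methylene carbon, and H3 is one of its two hydrogens. O7 is one of the two oxygens on N4. The step drawn here, read from left to right, is a five-centre loss of nitrous acid from a nitroalkane. Reading across the arrow, H3-C3 breaks, C5-N4 breaks and H3-O7 forms, while C3-C5 rises to a double bond. Five atoms take part in this reorganisation: H3, C3, C5, N4 and O7.

What do we want to know? How much of C5-N4 is left when H3 sits between C3 and O7? Do the two bonds to H3 change in concert? And how high is the pass?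

We begin from the reactant, which has C5-N4 measuring 1.57 Å at the reactant end of the path and H3-C3 measuring 1.10 Å. The optimised saddle point has 1.31 Å for H3-O7 and 1.32 Å for H3-C3 and 2.40 Å for C5-N4 at the transition state. Looking along C3-C5, we find an angle H3-C3-C5-N4 of -5° at the transition state.

Lengths take us only so far, and we turn to bond orders. The charges are IAO charges and the bond orders are of Wiberg's kind, in the IAO basis, at B3LYP-D3(BJ)/def2-SVP. How far has each bond come? C5-N4 has covered 81% of the way to its product bond order at the transition state, and H3-C3 has covered 53% of the way to its product bond order. H3-O7 has covered 48% of the way to its product bond order. The bond order of C5-N4 at the transition state, 0.15, is smaller than that of H3-C3, 0.46. Along the path H3-C3 and H3-O7 change together. What of C3-C5, drawn double in the product? The saddle point has a C3-C5 bond order of 1.36 at the transition state, and around the nitrogen we see an N4-O7 bond order of 1.32 and an O8-N4 bond order of 1.68.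

Where does this place the saddle point between the two ends? The three forming and breaking bonds have made 61% of their change in bond order on average, and this is a late transition state. The path has a single stage.

Which way does charge run as the nitro group departs? N4 goes from 0.54 e on N4 at the reactant end of the path to 0.24 e on N4 at the transition state. H3, on its way to O7, goes from 0.15 e on H3 at the reactant end of the path to 0.27 e on H3 at the transition state.

Now for the energies. The setting, unless another is named: free energy (low modes after Grimme, 1 M), ωB97M-V/def2-TZVP//B3LYP-D3(BJ)/def2-SVP, the gas phase, with a barrier measured from the minimum at the reactant end of the path. The calculation gives a 33.7 kcal/mol barrier at ωB97M-V/def2-TZVP//B3LYP-D3(BJ)/def2-SVP in the gas phase, in free energy (low modes after Grimme, 1 M), above the minimum at the reactant end of the path. For the end of the step, with the alkene and nitrous acid formed, we have a reaction energy of 5.8 kcal/mol at ωB97M-V/def2-TZVP//B3LYP-D3(BJ)/def2-SVP in the gas phase, in free energy (low modes after Grimme, 1 M), between the minima at the two ends of the path.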